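Which bonds have to be made and broken, atom by atom, in `CS[C:9](=[S:8])[O:4][C@@:6](C)(C(F)(F)F)[CH3:3]>>CS[C:9]([SH:8])=[O:4].C[C:6](C(F)(F)F)=[CH2:3]`? The step drawn here, read from left to right, is a Chugaev elimination.

What forms, and what breaks? H3-S8 forms: the hydrogen H3 goes from carbon C3 to sulfur S8. H3-C3 breaks on the way, and C6-O4 breaks in the same step, so the one molecule on the left comes apart into the two on the right. That makes one new bond and two lost ones, between three pairs of named atoms in all.

What becomes of the bonds that remain? C3-C6 rises to a double bond, and C3 and C6 end up as the two carbons of an alkene. O4-C9 rises to a double bond, and O4 ends up as a carbonyl oxygen. C9-S8 drops to a single bond, and S8 ends up as the sulfur of a thiol.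

What does the reactant `CS[C:9](=[S:8])[O:4][C:6](C)([CH3:3])C(F)(F)F` bear at the thiocarbonyl end? C9 is bonded to three atoms: S8 by a double bond, O4 by a single bond, and the sulfur of a methylthio group. That methylthio group takes no part in the bond changes and stays on C9. In `CS[C:9](=[O:4])[SH:8]`, C9 therefore carries the carbonyl oxygen O4, the thiol sulfur S8 with the former H3 on it, and the same methylthio group.

What sits on the carbon that loses its oxygen? C6 bears no hydrogen. Its four neighbours are O4, a trifluoromethyl group, a methyl group and C3, and C3 is itself the carbon of a second methyl group. H3 is one of the three hydrogens on C3. Both the trifluoromethyl group and the other methyl group stay on C6, so they stand on the inner alkene carbon of `[CH2:3]=[C:6](C)C(F)(F)F`, while C3 keeps two hydrogens and becomes a methylene end.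

Which atoms does the step bring into contact? At the saddle point the reacting atoms H3, S8, C9, O4, C6 and C3 form a ring of six atoms.

How far a bond has come means the share that it has made of its change in Wiberg bond order between the path's two ends; energies are electronic, at B3LYP-D3(BJ)/def2-SVP, in the gas phase, counted from the minimum at the reactant end of the path. This step's barrier is 33.1 kcal/mol and its reaction energy +5.2 kcal/mol. The saddle point has H3-S8 at 1.79 Å (bond order 0.33), H3-C3 at 1.24 Å (bond order 0.58) and C6-O4 at 2.11 Å (bond order 0.26).

The 110 steps of its class, computed alike, have a median of 46% for how far the three forming and breaking bonds have come at the saddle point, and eight of ten lie between 41% and 50%; here it is 47% on the mean: this step lies inside that span. Halved at the median of their reaction energies, +5.0 kcal/mol, these steps show a median of 44% at the saddle points of the less uphill half and of 47% in the other half: in this class the bonds have come less far at the saddle points of the less uphill steps; this step is of the more uphill half. Beside two other classes computed alike, from the most downhill on, each with its median reaction energy and the median of how far the bonds have come at its saddle points: a gas-phase four-centre addition of a single alcohol molecule across the two carbons of a ketene, 30 steps: -38.7 kcal/mol, 46%; a 1,3-dipolar cycloaddition of an azide to an alkene, 470 steps: -20.4 kcal/mol, 35%; this step's class, 110 steps: +5.0 kcal/mol, 46%. In this step's class the bonds have come within 5 points of the class's median in eight of ten or more of the steps: so much to allow for on a next step of the class; less far the less uphill that next step is.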